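Bonds to make and bonds to break, by atom label, are read off the drawn reaction `CO[CH:8]=[C:5]=O.FC(F)(F)c1cccc([CH:6]=[O:1])c1>>CO[C@H:8]1[C:5](=O)[O:1][C@@H:6]1c1cccc(C(F)(F)F)c1`. The step drawn here, read from left to right, is a [2+2] cycloaddition of a ketene with a carbonyl compound to a beta-lactone. Two bonds form, C8-C6 and C5-O1. No bond breaks outright. C8-C5 drops to a single bond, and C6-O1 drops to a single bond. Of the four atoms concerned, C8 and C5 come from the ketene, C6 and O1 from the aldehyde.

The ketene is `CO[CH:8]=[C:5]=O`. Its chain runs from the methyl group through the ether oxygen to C8, then to C5, then to an unlabelled oxygen. C8 carries one hydrogen and the methoxy group, and a double bond joins it to C5. C5 carries no hydrogen and stands between two double bonds, one to C8 and one to the unlabelled oxygen.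

The aldehyde is `FC(F)(F)c1cccc([CH:6]=[O:1])c1`. C6 carries one hydrogen and a benzene ring, and a double bond joins it to O1. O1 has no neighbour except C6. On the benzene ring the trifluoromethyl group stands meta to C6, with one ring carbon and its hydrogen between the two points of attachment. Neither partner bears a formal charge on any atom.

The new bonds link the two double bonds at both of their ends: C8 gains C6 as a neighbour, and C5 gains O1. The product is the beta-lactone `CO[C@H:8]1[C:5](=O)[O:1][C@@H:6]1c1cccc(C(F)(F)F)c1`. Its ring has four members, C8, C5, O1 and C6 in that sequence. C5 keeps the unlabelled oxygen as a carbonyl oxygen, so the carbonyl carbon of the ring is bonded to both C8 and O1. C8 keeps its hydrogen and the methoxy group, and C6 keeps its hydrogen and the substituted benzene ring. The methoxy group and the benzene ring therefore stand on adjacent ring carbons, C8 and C6, linked by the new bond. Both C8 and C6 are stereocentres in the drawn product, each with its configuration specified.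

How far a bond has come means the share that it has made of its change in Wiberg bond order between the path's two ends; energies are electronic, at B3LYP-D3(BJ)/def2-SVP, in the gas phase, counted from the complex of the two partners. The step has a barrier of 11.6 kcal/mol and a reaction energy of -31.3 kcal/mol. The saddle point has C8-C6 at 2.59 Å (bond order 0.15) and C5-O1 at 1.84 Å (bond order 0.38). The 342 steps of its class, computed alike, have a median of 34% for how far the two forming bonds have come at the saddle point, and eight of ten lie between 29% and 41%; here it is 25% on the mean: this step lies under the lower end of that span. Of these steps the half with a reaction energy of -30.7 kcal/mol or under has its saddle points at a median of 32%, the other half at 36%: 4 points apart, the more downhill half the less far along, but step by step the tie is weak (a correlation of +0.33 between reaction energy and progress; under +0.50): in this class the two halves do not part clearly; this step is of the more downhill half. Beside two other classes computed alike, from the most downhill on, each with its median reaction energy and the median of how far the bonds have come at its saddle points: 1,461 steps of the kind a 1,3-dipolar cycloaddition of a nitrile oxide to an alkene: -34.6 kcal/mol, 26%; this step's own class, 342 steps: -30.7 kcal/mol, 34%; 409 steps of the kind a retro-hetero-Diels-Alder loss of carbon dioxide from a 3,6-dihydro-2-pyranone to a diene: -0.4 kcal/mol, 53%. Eight of ten or more of the steps of this step's class keep within 7 points of its median; allow for as much on a next step of the class. At the more reliable ωB97M-V/def2-TZVP the median reaction energy for the 1,3-dipolar cycloaddition of a nitrile oxide to an alkene would be about -45 kcal/mol in place of -34.6 kcal/mol.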